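The bonds to be made and broken can be read from the reaction as drawn: `COC(=O)c1ccc([C:3]2=[CH:7][C:5](=O)[C@H:4]2OC)cc1>>COC(=O)c1ccc(/[C:3]([CH:7]=[C:5]=O)=[CH:4]\OC)cc1`. The step drawn here, read from left to right, is an electrocyclic ring opening of a cyclobutenone to a vinylketene. The reactant is a four-membered carbon ring built from C3, C7, C5 and C4, and its one ring double bond runs between C3 and C7. C3 carries an aryl ring, a benzene ring with a methyl ester group in the para position. C7 carries one hydrogen and links C3 to the carbonyl carbon C5, which bears the ring's ketone oxygen. C4 closes the ring between C5 and C3; it is a stereocentre and bears one hydrogen and a methoxy group. C5-C4 breaks, and it is the one bond that is lost outright. No pair of atoms that stands apart in the reactant becomes bonded. C5-C7 rises to a double bond. C3-C4 rises to a double bond. C7-C3 drops to a single bond. All of these changes lie among the four ring atoms, and the aryl ring, the ester group and the methoxy group stay attached where they were. The product has no four-membered ring. C5 now bears two double bonds, one to its oxygen and one to C7, and this is the new ketene end of an open chain. C4 has become an alkene carbon, and across the double bond to C3 the drawing places its methoxy group on the same side as the aryl ring, opposite the chain through C7. Counted from the reactant at its lowest located minimum: electronic energies, gas phase, geometries from B3LYP-D3(BJ)/def2-SVP throughout. At B3LYP-D3(BJ)/def2-SVP this step's barrier is 21.8 kcal/mol, at ωB97M-V/def2-TZVP 25.5 kcal/mol: a move by +3.7 kcal/mol. Eight of ten of the 578 steps of its class computed alike show a move between +2.4 kcal/mol and +4.4 kcal/mol, with a median of +3.4 kcal/mol: this step lies inside that span. The barrier at B3LYP-D3(BJ)/def2-SVP with the class's median added came within 1.0 kcal/mol of the barrier at ωB97M-V/def2-TZVP in eight of ten or more of these steps: allow for as much on a next step of the class. For this step the sum is 25.2 kcal/mol and the barrier at ωB97M-V/def2-TZVP 25.5 kcal/mol: 0.3 kcal/mol apart, within the allowance.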